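Two bonds have to be made in `CC/[CH:8]=[N+:6](/C)[O-:9].CS(=O)(=O)/[CH:7]=[CH:1]/C>>CC[C@H:8]1[N:6](C)[O:9][C@@H:7](S(C)(=O)=O)[C@@H:1]1C`: C8-C1 and O9-C7. C8-N6 drops to a single bond and C1-C7 drops to a single bond. Nothing is drawn as broken outright. On the left, C8 carries the ethyl group and is double-bonded to N6, which carries a methyl group and the oxygen O9; N6 bears the positive formal charge and O9 the negative one. In the other molecule, C7 carries the methylsulfonyl group and C1 a methyl group. The step drawn here, read from left to right, is a 1,3-dipolar cycloaddition of a nitrone to an alkene. At the transition state the reacting atoms C8, N6, O9, C7 and C1 form a ring of five atoms, and the saddle point discussed here is the exo one, with the methylsulfonyl group as reference.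

What, then, is the barrier of this one saddle point? From which starting point is it counted, and what does it read at other levels of theory on the same geometries?

In this discussion, energies are given in electronic energy at ωB97M-V/def2-TZVP//B3LYP-D3(BJ)/def2-SVP in the gas phase and a barrier is counted from the separated molecules, unless something else is named. On that footing the calculation arrives at a barrier that comes to 11.9 kcal/mol above the separated molecules, in electronic energy at ωB97M-V/def2-TZVP//B3LYP-D3(BJ)/def2-SVP in the gas phase. The same saddle point also shows a barrier that comes to 19.7 kcal/mol above the complex of the two partners, in electronic energy at ωB97M-V/def2-TZVP//B3LYP-D3(BJ)/def2-SVP in the gas phase. How far apart do the two zeros lie at the level of the geometries? Counted from the complex of the two partners the barrier in electronic energy at B3LYP-D3(BJ)/def2-SVP in the gas phase is 12.2 kcal/mol higher than counted from the separated molecules. Keep basis-set superposition in mind: with a double-zeta basis, partners that sit close use each other's basis functions, so the complex and the saddle point both come out a few kcal/mol too low relative to the separated molecules.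

Now the level of theory, with the structures held fixed. What do the levels make of the climb over the separated molecules? Level after level on the same structures (the saddle point and the minima on both sides, from B3LYP-D3(BJ)/def2-SVP), the barrier in electronic energy above the separated molecules in the gas phase reads 3.8 kcal/mol at B3LYP-D3(BJ)/def2-SVP, 2.7 kcal/mol at PBE0-D3(BJ)/def2-SVP, 6.6 kcal/mol at ωB97X-D/def2-SVP, 14.2 kcal/mol at ωB97X-D/def2-TZVP and 11.9 kcal/mol at ωB97M-V/def2-TZVP. With the level of the geometries as reference, going from B3LYP-D3(BJ)/def2-SVP to PBE0-D3(BJ)/def2-SVP//B3LYP-D3(BJ)/def2-SVP, in electronic energy in the gas phase, lowers the barrier, counted from the separated molecules, by 1.1 kcal/mol. On the same reference, going from B3LYP-D3(BJ)/def2-SVP to ωB97X-D/def2-SVP//B3LYP-D3(BJ)/def2-SVP, in electronic energy in the gas phase, raises the barrier, counted from the separated molecules, by 2.8 kcal/mol, and going from B3LYP-D3(BJ)/def2-SVP to ωB97X-D/def2-TZVP//B3LYP-D3(BJ)/def2-SVP, in electronic energy in the gas phase, raises the barrier, counted from the separated molecules, by 10.4 kcal/mol.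

The path ends at `CC[C@@H:8]1[C@@H:1](C)[C@H:7](S(C)(=O)=O)[O:9][N:6]1C`, where O9 is bonded to C7 and C8 to C1. The step has a reaction energy that comes to -19.4 kcal/mol between the minima at the two ends of the path, in electronic energy at B3LYP-D3(BJ)/def2-SVP in the gas phase. The path shows a reaction energy that comes to -24.5 kcal/mol between the minima at the two ends of the path, in electronic energy at ωB97M-V/def2-TZVP//B3LYP-D3(BJ)/def2-SVP in the gas phase.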